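In `C=C=[CH:6][CH:4](N)[C-:9]=[NH2+:3]>>C=C=[CH:6]/[C:9]([NH2:3])=[CH:4]/N`, C4 carries an amino group and one hydrogen, and its two carbon neighbours are C6 and C9. A carbon-carbon bond forms, a carbon-carbon bond breaks, a carbon-carbon single bond becomes a double bond and a carbon-nitrogen double bond becomes a single bond: this pattern the step shares with the other members of its class, steps that start from one molecule, all from a public data set, all recomputed alike. In the steps of one class the same bonds change and the same ones share an atom; the members have at most 10 non-hydrogen atoms. The reactant is a neutral molecule with two formal charges: C9 bears the negative charge and N3, which holds two hydrogens, bears the positive one, and these two atoms are joined by a double bond. C9 has no hydrogen, and its one other neighbour is C4. C6 carries one hydrogen and belongs to an allene unit: it is double-bonded to the middle carbon of that unit, whose other end is a methylene group. In the step this allene unit passes from C4 to C9: C4-C6 breaks and C9-C6 forms. C9-N3 drops to a single bond, and C9-C4 rises to a double bond. At the saddle point C4, C6 and C9 form a ring of three atoms, with N3 outside it. The product is an uncharged open chain in which C9 bears the amino group of N3 and the allene unit, and C4, now double-bonded to C9, bears its amino group and one hydrogen. Electronic energies in the gas phase, barriers from the minimum at the reactant end of the path; both levels on geometries from B3LYP-D3(BJ)/def2-SVP. 24.5 kcal/mol at B3LYP/def2-SVP, 24.4 kcal/mol at B3LYP-D3(BJ)/def2-SVP: this step's barrier moves by -0.1 kcal/mol between the two. The class's own record, 137 steps computed alike: a median move of +0.2 kcal/mol, eight of ten from -0.4 kcal/mol to +0.6 kcal/mol: this step lies inside that span. A small median move, +0.2 kcal/mol: the allowance is what to mind; for a next step of this class computed alike, add the class's median to its barrier at B3LYP/def2-SVP and allow 0.6 kcal/mol either way for the barrier at B3LYP-D3(BJ)/def2-SVP: it held in eight of ten or more of these steps. This step's own two misses: 0.1 kcal/mol with nothing added, 0.3 kcal/mol with the median added (24.7 kcal/mol against 24.4 kcal/mol); the second is within the allowance; on this step the median added makes the miss larger, not smaller. The 137 steps counted include this step.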